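In `O=c1o[cH:2][cH:5][cH:4][c:6]1Cl`, C6 carries the chlorine and sits next to the carbonyl carbon, while C2 carries a hydrogen and sits on the ring oxygen. Between them lie C4 and C5, each with a hydrogen. In `C1CC1[C:7]#[CH:8]`, the cyclopropyl group stands on C7 and a hydrogen on C8, the two ends of the triple bond. Drawn in full, the step is `O=c1o[cH:2][cH:5][cH:4][c:6]1Cl.C1CC1[C:7]#[CH:8]>>O=C1O[C@H:2]2[CH:5]=[CH:4][C@:6]1(Cl)[CH:8]=[C:7]2C1CC1`. The step drawn here, read from left to right, is a Diels-Alder reaction of a 2-pyrone with an alkyne. Two bonds form, C6-C8 and C2-C7. C4-C5 rises to a double bond, and C5-C2 and C6-C4 drop to single bonds. The triple bond C8-C7 ends up as a double bond. The ring oxygen and the carbonyl stay in the product as a bridge.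

The forecaster reasoned that the ring oxygen, the carbonyl and the chlorine would pull electron density out of the diene. It mistook C6 for the most electron-poor end of the diene, which in this pyrone is C2, the end on the ring oxygen. The forecaster expected the cyclopropyl group to push electron density toward C8. On its mistaken view of the diene, the pairing of C8 with C6 should be the best orbital match, so C6-C8 should change before C2-C7. The forecaster reasoned that an alkyne should be a poorer partner than an alkene and that the ring should give up some stabilisation. It thought that the pairing would help. The forecaster expected a path in one stage, with no intermediate on the way to the adduct. It expected the transition state to sit midway between complex and adduct.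

What follows is electronic energy at B3LYP-D3(BJ)/def2-SVP in the gas phase wherever nothing else is named, with each barrier counted from the complex of the two partners. By bond order is meant the Wiberg bond order in the IAO basis, by charge the IAO charge. Look at the atom pairs C6-C8 and C2-C7: 25% into the stretch of the path in which the bonds change, the electronic energy at B3LYP-D3(BJ)/def2-SVP in the gas phase stands at 22.3 kcal/mol above the complex of the two partners; C6-C8 is 2.37 Å long (bond order 0.16), C2-C7 is 2.36 Å long (0.17).

Where does the transition state lie? The transition state comes at 41% of the stretch of the path in which the bonds change. Look at the two forming bonds there: C2-C7 and C6-C8 are about equally far along at the transition state. For the position of that saddle point, the blind forecast that the transition state would be central does not hold: the two forming bonds have made 35% of their change in bond order at the transition state, on average: by that measure (under 40% early, over 60% late) it is early; where it lies on the way, in per cent of the stretch, is another measure.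

Does one of the bonds C6-C8 and C2-C7 change sooner than the other? The blind forecast that C6-C8 would change before C2-C7 along the path stays open: the calculation does not settle it. Bond by bond, C6-C8 reaches half of its change at 53% of the stretch of the path in which the bonds change, and C2-C7 reaches half of its change at 51% of that stretch.

How high is the pass? With the larger basis set, the calculation arrives at a 27.3 kcal/mol barrier in electronic energy above the complex of the two partners at ωB97M-V/def2-TZVP//B3LYP-D3(BJ)/def2-SVP in the gas phase. The path's own figure is a 25.4 kcal/mol barrier in electronic energy above the complex of the two partners at B3LYP-D3(BJ)/def2-SVP in the gas phase. The blind forecast of 24.0 kcal/mol for the barrier in electronic energy above the complex of the two partners at B3LYP-D3(BJ)/def2-SVP in the gas phase was 1.4 kcal/mol too low, which counts as a hit.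

Next, the shape of the whole profile. The blind forecast that the path would run in one stage holds: the path runs in one stage.

Back to C2-C7 and C6-C8 on the far side of the pass: 99% into the stretch of the path in which the bonds change, the electronic energy at B3LYP-D3(BJ)/def2-SVP in the gas phase stands at 15.8 kcal/mol below the complex of the two partners; C6-C8 is 1.67 Å long (bond order 0.91), C2-C7 is 1.58 Å long (0.94). At 99% of that stretch the path is not yet at its end: the energy there lies 12.4 kcal/mol above the minimum at the product end of the path. The calculation finds a reaction energy in electronic energy between the minima at the two ends of the path at B3LYP-D3(BJ)/def2-SVP in the gas phase that comes to -28.2 kcal/mol.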